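Question: for the rearrangement `C[CH:4](C)[N+:3](N[O-:7])=[O:2]>>C[CH:4](C)[O:7]N[N:3]=[O:2]`, how high is the barrier at each of the levels applied to the same set of optimised structures?

Answer. Two bonds have to change as drawn: C4-O7 forms and C4-N3 breaks. In the reactant `C[CH:4](C)[N+:3](N[O-:7])=[O:2]` the isopropyl carbon C4 is attached to the positively charged nitrogen N3, which also carries the oxygen O2 and an unlabelled nitrogen with one hydrogen. That nitrogen in turn holds the negatively charged oxygen O7. In the product `C[CH:4](C)[O:7]N[N:3]=[O:2]` the isopropyl group stands on O7, and the formal charges on N3 and O7 are gone. The chain from O2 through N3 and the unlabelled nitrogen to O7 stays connected throughout; only the carbon substituent changes its place from one end region of that chain to the other. The two methyl groups on C4 take no part in the bond changes.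

The saddle point and the minima on both sides of it were optimised at B3LYP-D3(BJ)/def2-SVP in the gas phase, and every other level is a single point on those structures. What is the height of the barrier at the level of the optimisation? What do the other two levels give for it? What is the share of the dispersion term? A convention comes before the energies: unless something else is named, an energy here is an electronic energy at B3LYP-D3(BJ)/def2-SVP in the gas phase, and a barrier is counted from the minimum at the reactant end of the path.

For the migration of C4, with the saddle point and the minima on both sides kept as optimised at B3LYP-D3(BJ)/def2-SVP, the barrier in electronic energy above the minimum at the reactant end of the path in the gas phase comes to 48.8 kcal/mol at B3LYP-D3(BJ)/def2-SVP, 49.0 kcal/mol at B3LYP/def2-SVP and 50.5 kcal/mol at ωB97M-V/def2-TZVP.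

The reaction energies are taken in the same sequence of levels. The level of the optimisation yields a reaction energy in electronic energy between the minima at the two ends of the path at B3LYP-D3(BJ)/def2-SVP in the gas phase that comes to -1.2 kcal/mol. The dispersion term left out, the result is a reaction energy in electronic energy between the minima at the two ends of the path at B3LYP/def2-SVP//B3LYP-D3(BJ)/def2-SVP in the gas phase that comes to -2.0 kcal/mol. The third level returns a reaction energy in electronic energy between the minima at the two ends of the path at ωB97M-V/def2-TZVP//B3LYP-D3(BJ)/def2-SVP in the gas phase that comes to -8.5 kcal/mol.

Now the shifts of the barrier against the level of the optimisation. As for the dispersion term, at B3LYP-D3(BJ)/def2-SVP, in electronic energy, the D3(BJ) dispersion term moves the barrier, counted from the minimum at the reactant end of the path, by 0.2 kcal/mol, which counts as about the same. As for the third level, in electronic energy in the gas phase, the change from B3LYP-D3(BJ)/def2-SVP to ωB97M-V/def2-TZVP//B3LYP-D3(BJ)/def2-SVP raises the barrier, counted from the minimum at the reactant end of the path, by 1.7 kcal/mol.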